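Exam question: describe the step `[N-:6]=[N+:9]=[O:1].CCC[C:2]1=[CH:5]CCC1>>CCC[C@@:2]12CCC[C@@H:5]1[N:6]=[N:9][O:1]2` from the reactant end of its path to the product end.

Start with what sits on the reacting atoms. The alkene `CCC[C:2]1=[CH:5]CCC1` is a five-membered carbon ring with a propyl chain on it. Its double bond is C2-C5. C2 carries the propyl chain and a ring methylene group, so it bears no hydrogen; C5 carries one hydrogen and the other ring methylene group. The other partner, `[N-:6]=[N+:9]=[O:1]`, is a chain of three atoms: N9 in the middle with the formal positive charge, N6 at one end with the formal negative charge, O1 at the other end.

Both ends of that chain are taken up by the alkene: two bonds form, O1-C2 and N6-C5. N9 forms no bond to carbon and stays between N6 and O1. The hydrogen stays on C5 and the propyl chain stays on C2. The drawn product `CCC[C@@:2]12CCC[C@@H:5]1[N:6]=[N:9][O:1]2` closes a new ring through C2, C5, N6, N9 and O1, and that ring shares C2-C5 with the carbon ring. In it C2 is bonded to three carbons and O1, and C5 to two carbons, one hydrogen and N6. In the drawing, C2-C5 drops to a single bond, and O1-N9 drops to a single bond.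

The step drawn here, read from left to right, is a 1,3-dipolar cycloaddition of nitrous oxide to an alkene.

With the structures read, the path comes next, and with it the measures used along it. By bond order is meant the Wiberg bond order in the IAO basis, by charge the IAO charge. Unless something else is named, an energy here is an electronic energy at B3LYP-D3(BJ)/def2-SVP in the gas phase and a barrier is counted from the complex of the two partners. The path has a single stage.

The atoms to watch are O1 with C2 and N6 with C5. Once 5% of the stretch of the path in which the bonds change lies behind, the electronic energy at B3LYP-D3(BJ)/def2-SVP in the gas phase has come to 15.4 kcal/mol above the complex of the two partners; O1-C2 measures 2.47 Å (bond order 0.06), N6-C5 measures 2.41 Å (0.08).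

Where does the transition state lie? The transition state is reached at 41% of the stretch of the path in which the bonds change.

How high does it stand? The calculation gives a barrier of 24.8 kcal/mol at B3LYP-D3(BJ)/def2-SVP in the gas phase, in electronic energy, above the complex of the two partners. The same saddle point carries a barrier of 29.1 kcal/mol at ωB97M-V/def2-TZVP//B3LYP-D3(BJ)/def2-SVP in the gas phase, in electronic energy, above the complex of the two partners.

How much of their change have the two forming bonds made there? The two forming bonds have made 37% of their change in bond order at the transition state, on average: by that measure (under 40% early, over 60% late) it is early; where it lies on the way, in per cent of the stretch, is another measure.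

Now the same atom pairs once more: O1 with C2, N6 with C5. Once 96% of the stretch of the path in which the bonds change lies behind, the electronic energy at B3LYP-D3(BJ)/def2-SVP in the gas phase has come to 1.9 kcal/mol below the complex of the two partners; O1-C2 measures 1.61 Å (bond order 0.80), N6-C5 measures 1.52 Å (0.94). From the point at 96% of that stretch the energy has 5.7 kcal/mol yet to fall to the minimum at the product end of the path. In the calculation, the step has a reaction energy of -7.6 kcal/mol at B3LYP-D3(BJ)/def2-SVP in the gas phase, in electronic energy, between the minima at the two ends of the path.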